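`O=[N+]([O-])c1ccc(-c2cc[c:8]([N+:7]#[C-:4])cc2)cc1`

Study notes for myself: one saddle point, several numbers that all get called its barrier.

Start with the drawing. C8 is a carbon of a benzene ring and carries N7. N7 is triple-bonded to the terminal atom C4, with a formal plus charge on N7 and a formal minus charge on C4. Across the ring from C8 stands a second benzene ring, and that ring carries a nitro group across from the link between the rings. The step as drawn:

`O=[N+]([O-])c1ccc(-c2cc[c:8]([N+:7]#[C-:4])cc2)cc1>>O=[N+]([O-])c1ccc(-c2cc[c:8]([C:4]#[N:7])cc2)cc1`

Reading across the arrow, C8-C4 forms and C8-N7 breaks. C4 and N7 stay bonded to each other on both sides. On the right, C4 is the atom on the ring, N7 is the terminal atom, and neither carries a formal charge.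

The step drawn here, read from left to right, is a rearrangement of an isocyanide to a nitrile.

How high is the saddle point that links these two structures? Once there is a height, where does it go on passing from one kind of energy to the next? And what does the standard state do to it?

Ground rules for these notes: the level is ωB97M-V/def2-TZVP//B3LYP-D3(BJ)/def2-SVP in the gas phase and the energies are given in electronic energy, unless something else is named; a barrier is counted from the reactant at its lowest located minimum.

Begin with the bare electronic picture. The calculation places the saddle point at a barrier of 37.2 kcal/mol in electronic energy above the reactant at its lowest located minimum at ωB97M-V/def2-TZVP//B3LYP-D3(BJ)/def2-SVP in the gas phase.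

Now the vibrations. Zero-point energy is the vibrational energy that a molecule still holds in its lowest vibrational state. With that term included, the step has a barrier of 35.5 kcal/mol in electronic energy with zero-point energy above the reactant at its lowest located minimum at ωB97M-V/def2-TZVP//B3LYP-D3(BJ)/def2-SVP in the gas phase. For the size of the correction itself, going from electronic energy to electronic energy with zero-point energy at B3LYP-D3(BJ)/def2-SVP in the gas phase lowers the barrier, counted from the reactant at its lowest located minimum, by 1.6 kcal/mol.

What about enthalpy? Here the step comes out with a barrier of 35.4 kcal/mol in enthalpy above the reactant at its lowest located minimum at ωB97M-V/def2-TZVP//B3LYP-D3(BJ)/def2-SVP in the gas phase. The matching correction: going from electronic energy to enthalpy at B3LYP-D3(BJ)/def2-SVP in the gas phase lowers the barrier, counted from the reactant at its lowest located minimum, by 1.8 kcal/mol.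

Free energy is next, starting with all modes treated as harmonic. The same saddle point then stands at a barrier of 35.3 kcal/mol in free energy (harmonic, 1 atm) above the reactant at its lowest located minimum at ωB97M-V/def2-TZVP//B3LYP-D3(BJ)/def2-SVP in the gas phase. Seen as a correction, going from electronic energy to free energy (harmonic, 1 atm) at B3LYP-D3(BJ)/def2-SVP in the gas phase lowers the barrier, counted from the reactant at its lowest located minimum, by 1.9 kcal/mol.

How do the low modes enter? With their treatment changed, the calculation arrives at a barrier of 35.2 kcal/mol in free energy (low modes after Grimme, 1 atm) above the reactant at its lowest located minimum at ωB97M-V/def2-TZVP//B3LYP-D3(BJ)/def2-SVP in the gas phase.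

The remaining item is the standard state. Keeping the harmonic modes and changing the standard state gives a barrier of 35.3 kcal/mol in free energy (harmonic, 1 M) above the reactant at its lowest located minimum at ωB97M-V/def2-TZVP//B3LYP-D3(BJ)/def2-SVP in the gas phase. With the low-mode treatment at that same standard state, the step has a barrier of 35.2 kcal/mol in free energy (low modes after Grimme, 1 M) above the reactant at its lowest located minimum at ωB97M-V/def2-TZVP//B3LYP-D3(BJ)/def2-SVP in the gas phase.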